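The forecaster had the two structures and the list of bonds that change. Every number of the calculation stayed hidden from it. I read the same drawing: `C[O:8][CH:1](C)[C:2](C)(C)[CH:4]=O>>C[O:8][C:2](C)(C)[CH:1](C)[CH:4]=O`. C1 carries the methoxy oxygen O8, a methyl group and a hydrogen. C2 carries two methyl groups and the formyl carbon C4. On the product side O8 sits on C2 and C4 sits on C1. So C1-O8 breaks and C2-C4 breaks. C1-C4 forms and C2-O8 forms. Two bonds go, two bonds come, and the two groups swap carbons.

I follow the forecaster's reasoning step by step. The forecaster pictured O8 and C4 each bridging the two carbons at once. It reasoned that two such bridges at one time would cost energy. The forecaster thought that C4 would bridge poorly and demand long partial bonds. The forecaster judged that O8 would bridge somewhat more willingly through its lone pair. It expected neither effect to be large in a neutral closed-shell molecule. From this picture the forecaster guessed one figure for the barrier. On the two ends of the path the forecaster argued that the oxygen would gain slightly on a more substituted carbon. It reasoned that the aldehyde would also gain mildly by leaving a quaternary centre for a tertiary one. The forecaster concluded that the overall change would be small. The transition state should then be central. It guessed one length for the forming C1-C4 and one for the breaking C1-O8.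

Now the calculation. I start at the saddle point, where the reacting atoms form a ring of four atoms. The optimised structure has a single imaginary frequency of 899i cm-1. Good, that is the step I want.

Next, the height of the climb. Unless something else is named, an energy here is an electronic energy at M06-2X/def2-TZVP on geometries from B3LYP-D3(BJ)/def2-SVP in the gas phase, and a barrier is counted from the minimum at the reactant end of the path. Keeping the structures of the saddle point and of the minima on both sides as B3LYP-D3(BJ)/def2-SVP gave them, the barrier in electronic energy above the minimum at the reactant end of the path in the gas phase is 90.2 kcal/mol at B3LYP-D3(BJ)/def2-SVP, 96.7 kcal/mol at ωB97M-V/def2-TZVP and 99.8 kcal/mol at M06-2X/def2-TZVP. The blind forecast of 52.0 kcal/mol for the barrier in electronic energy above the minimum at the reactant end of the path at M06-2X/def2-TZVP//B3LYP-D3(BJ)/def2-SVP in the gas phase came out 47.8 kcal/mol too low.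

I settle the two ends of the path before moving on. The calculation places them at a reaction energy of -0.9 kcal/mol in electronic energy between the minima at the two ends of the path at M06-2X/def2-TZVP//B3LYP-D3(BJ)/def2-SVP in the gas phase.

Now the lengths, one bond at a time. The new carbon-carbon bond ends at a C1-C4 distance of 1.52 Å at the product end of the path, and the saddle point has a C1-C4 distance of 2.11 Å at the transition state. The forecast of 2.05 Å for C1-C4 came out 0.06 Å too short, which counts as a hit. On the oxygen side the old bond starts at a C1-O8 distance of 1.42 Å at the reactant end of the path, and the saddle point has a C1-O8 distance of 2.13 Å at the transition state. The forecast of 1.95 Å for C1-O8 came out 0.18 Å too short. The remaining pair stands at a C2-O8 distance of 2.23 Å and a C2-C4 distance of 2.20 Å.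

Lengths alone leave me unsure, so I turn to bond orders and charges. Bond orders are Wiberg bond orders in the IAO basis and charges are IAO charges, at B3LYP-D3(BJ)/def2-SVP. The two new bonds carry a C1-C4 bond order of 0.32 at the transition state and a C2-O8 bond order of 0.19. The bond order of C2-C4 at the transition state, 0.26, and that of C1-O8, 0.23, are about the same. I take the charges in pairs. I find O8 with a charge of -0.39 e at the reactant end of the path and O8 with a charge of -0.63 e at the transition state. I also find C2 with a charge of -0.01 e at the reactant end of the path and C2 with a charge of 0.19 e at the transition state.

I walk the path now. Along the path the bonds change in one stage. Along the path C1-O8 and C2-C4 change together. Along the path C1-O8 changes before C1-C4, and along the path C2-C4 changes before C2-O8.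

How far has each bond come? C1-C4 stands at 32% of its change in bond order at the transition state, and C2-O8 stands at 18% of its change in bond order. C2-C4 stands at 73% of its change in bond order, and C1-O8 stands at 78% of its change in bond order. On average the four forming and breaking bonds stand at 50% of their change in bond order. The blind forecast that the transition state would be central holds: the transition state is central.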